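`C1CCC([C:3]([CH:10]=[C:5]=[O:2])=[O:6])C1.C[C:9]#[CH:7]>>C[c:9]1[c:5](=[O:2])[cH:10][c:3](C2CCCC2)[o:6][cH:7]1`

`Fc1cc(F)cc([C:3]([CH:10]=[C:5]=[O:2])=[O:6])c1.C[C:9]#[CH:7]>>C[c:9]1[c:5](=[O:2])[cH:10][c:3](-c2cc(F)cc(F)c2)[o:6][cH:7]1`

The two reactions drawn here belong to one class: read from left to right, each is a [4+2] cycloaddition of an alpha-oxoketene with an alkyne to a 4H-pyran-4-one.

One thing changes between the two drawings: the group on C3. The cyclopentyl member carries a saturated ring of five carbons there, joined through one ring carbon. The 3,5-difluorophenyl member carries a benzene ring with two fluorines, each meta to the point of attachment.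

Everything else is common to both reactions. In the ketene partner, O2 is double-bonded to C5, C5 is double-bonded to C10, C10 bears one hydrogen and is joined to C3, and C3 is double-bonded to O6. That puts a ketene and a ketone carbonyl in one molecule. The other partner is propyne: C7 is the end carbon with its hydrogen, C9 carries the methyl group, and C7-C9 is the triple bond.

Two bonds form: O6-C7 and C5-C9. No bond is drawn as breaking. O6-C3 drops to a single bond, C10-C5 drops to a single bond, C3-C10 rises to a double bond, and C7-C9 goes from triple to double.

The varied group stands on neither new bond. Its carbon, C3, makes no new bond itself and is bonded directly to O6, the atom that takes up the new bond to C7.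

Each product has a six-membered ring holding one oxygen. The ring runs O6, C3, C10, C5, C9, C7, with O2 as the ketone oxygen on C5, the methyl group on C9, and the varied group on C3.

Every barrier below is an electronic energy in the gas phase; one set of geometries, from B3LYP-D3(BJ)/def2-SVP, serves both levels; for either member a barrier is the height above the separated molecules; which barrier is the lower is said only for gaps over 1.0 kcal/mol.

The barriers at B3LYP-D3(BJ)/def2-SVP are 18.1 kcal/mol for the cyclopentyl member and 16.1 kcal/mol for the 3,5-difluorophenyl member; the gap is 2.0 kcal/mol, and the lower barrier is the 3,5-difluorophenyl member's.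

At B3LYP-D3(BJ)/def2-TZVP the calculation gives 21.9 kcal/mol for the cyclopentyl member and 19.8 kcal/mol for the 3,5-difluorophenyl member; between the two lies a gap of 2.1 kcal/mol, the 3,5-difluorophenyl member being the lower.

With the change of level the cyclopentyl member's barrier moves by +3.8 kcal/mol and the 3,5-difluorophenyl member's by +3.7 kcal/mol; the gap, the 3,5-difluorophenyl member's barrier less the cyclopentyl member's, goes from -2.0 kcal/mol to -2.1 kcal/mol: a move of 0.1 kcal/mol.

Taking the counted pairs of the class together, 299 pairs of 216 reactions, by size, the median move is 3.6 kcal/mol for a barrier and 0.3 kcal/mol for a gap, and eight gaps of ten move by 0.6 kcal/mol or less; among the 196 pairs with a called gap at B3LYP-D3(BJ)/def2-SVP the order is the same at B3LYP-D3(BJ)/def2-TZVP for 179, the other way round for none and too close to call for 17; the count takes in this pair too.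

With a further pair of the class in view, the gap at B3LYP-D3(BJ)/def2-SVP stands for the gap at B3LYP-D3(BJ)/def2-TZVP, give or take 0.6 kcal/mol in eight cases of ten; against a gap's 0.3 kcal/mol, a barrier's own median move is 3.6 kcal/mol: twice as much or more; the 0.6 kcal/mol comes from the spread of the gaps' moves and says nothing of the error of either level.

Here the gap moves by 0.1 kcal/mol, which is within the allowance of 0.6 kcal/mol; the order of the two holds, with the 3,5-difluorophenyl member the lower at B3LYP-D3(BJ)/def2-SVP as at B3LYP-D3(BJ)/def2-TZVP.

How often such an estimate holds was counted on some computed cases of the class; for further cases it may hold less often.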